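Notes to self on a carbon shift. Start with the drawing: `C=[C:3](N)[C:6](=[O:4])/[C:1](O)=[CH:8]\N`. C6 is a ketone carbon with O4 double-bonded to it. On one side of C6 sits C3, a vinyl carbon that carries an amino group and a terminal methylene. On the other side sits C1, which bears a hydroxyl group and is double-bonded to C8. C8 carries one hydrogen and an amino group. The product is `C=[C:3](N)[C@H:8](N)[C:1](O)=[C:6]=[O:4]`.

What has to happen, read off the two drawings: C6-C3 breaks and C3-C8 forms. So the aminovinyl group leaves the carbonyl carbon and lands two atoms down the chain. C1-C8 drops to a single bond, and C6-C1 rises to a double bond. C6 ends as the middle carbon of a ketene unit, still double-bonded to O4. C8 ends with four single bonds. The reacting atoms C3, C6, C1 and C8 close a ring of four atoms at the transition state.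

What one would expect from the structures alone, as a forecaster did without seeing any number. The forecaster reasoned that a synchronous migration would be geometrically awkward, since the migrating carbon would have to span a short three-atom stretch while still attached behind. It reasoned that the amino group on C3 would stabilise positive character there as the old bond lengthens. The forecaster pictured the electrons left behind as spread over the chain from C6 through C1 to C8, giving carbanion character at C8 that would then capture C3. The forecaster concluded that C6-C3 would change before C3-C8. It expected a path in two stages through one transition state, with a separate bond-forming phase past the top. The forecaster thought the product should lie above the reactant because conjugation is traded for a ketene and an isolated tetrahedral carbon. From this it expected a late transition state. The barrier was expected to be set by a heterolytic cleavage that the two amino groups would only partly compensate.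

Now along the computed path. Conventions, once: energies are given in electronic energy at B3LYP-D3(BJ)/def2-SVP in the gas phase, unless something else is named, and a barrier is counted from the minimum at the reactant end of the path. Also, the bond orders are of Wiberg's kind, in the IAO basis and the charges are IAO charges.

Where do the migrating carbon and its two partners stand at the start of the stretch? In the calculation, 2% into the stretch of the path in which the bonds change, the electronic energy at B3LYP-D3(BJ)/def2-SVP in the gas phase stands at 42.6 kcal/mol above the minimum at the reactant end of the path; C3-C8 is 2.54 Å long (bond order 0.03), C6-C3 is 1.54 Å long (0.91).

Next thing to look at is the same pair of contacts close to the top. There, 49% into that stretch the energy stands at 70.0 kcal/mol; C3-C8 is 2.02 Å long (bond order 0.37), C6-C3 is 1.75 Å long (0.63).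

Where is the top itself? The computed path says that the transition state lies at 55% of the stretch of the path in which the bonds change. On its position, the blind forecast that the transition state would be late does not hold: judged by how far the bond changes have come, the transition state is central.

Do the two bonds go one after the other? For the new bond, C3-C8 reaches half of its change at 57% of the stretch of the path in which the bonds change; for the old one, C6-C3 reaches half of its change at 57% of that stretch. As to the sequence, the blind forecast that C6-C3 would change before C3-C8 along the path stays open: the calculation does not settle it. The forecast that the path would run in two stages does not hold: the path has a single stage.

How high is the climb? The path's own level yields a barrier in electronic energy above the minimum at the reactant end of the path at B3LYP-D3(BJ)/def2-SVP in the gas phase that comes to 70.9 kcal/mol. The single-point check on the same geometries has a barrier in electronic energy above the minimum at the reactant end of the path at ωB97M-V/def2-TZVP//B3LYP-D3(BJ)/def2-SVP in the gas phase that comes to 69.8 kcal/mol. For the height, the blind forecast of 38.0 kcal/mol for the barrier in electronic energy above the minimum at the reactant end of the path at B3LYP-D3(BJ)/def2-SVP in the gas phase was 32.9 kcal/mol too low.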